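`Fc1ccc([N:9]=[N+:6]=[N-:2])cc1.C[CH:7]=[CH2:4]`

The bonds to be made are N9-C7 and N2-C4, as the reaction drawn here demands: `Fc1ccc([N:9]=[N+:6]=[N-:2])cc1.C[CH:7]=[CH2:4]>>C[C@H:7]1[N:9](c2ccc(F)cc2)[N:6]=[N:2][CH2:4]1`. No bond between these atoms is drawn as lost altogether: C7-C4 drops to a single bond and N9-N6 drops to a single bond, while N2-N6 is drawn double on both sides. A drawing is a claim, so check it atom by atom. The nitrogen chain runs N9, N6, N2. N9 carries the fluorophenyl ring, N6 the formal positive charge and N2 the formal negative charge. On the other partner, C7 carries the methyl group and C4 is the methylene end. Each new bond joins one end of the nitrogen chain to one alkene carbon, N9 to C7 and N2 to C4. N6 takes no new partner and stays bonded to N9 and N2. In the drawn product, N9, N6, N2, C4 and C7 make up a five-membered ring.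

As drawn, from left to right, this step is a 1,3-dipolar cycloaddition of an azide to an alkene.

A name measures nothing, so the atoms themselves must be asked. Two conventions have to stand plainly in view ahead of any number. Energies are given in electronic energy at B3LYP-D3(BJ)/def2-SVP in the gas phase and a barrier is counted from the complex of the two partners, unless something else is named. Bond orders are Wiberg bond orders in the IAO basis and charges are IAO charges.

Where does the transition state lie? In the calculation, 43% of the stretch of the path in which the bonds change lies before the transition state.

What separates N9 from C7 and N2 from C4 at that point, and what does it cost? Computed along the path, at 43% of the stretch of the path in which the bonds change, the electronic energy at B3LYP-D3(BJ)/def2-SVP in the gas phase is 18.3 kcal/mol above the complex of the two partners, with N9-C7 at 2.21 Å (bond order 0.29), N2-C4 at 2.10 Å (0.39).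

How high is that saddle point, at the level of the geometry and at a second one? As the climb on this path, the calculation has a barrier that comes to 18.3 kcal/mol above the complex of the two partners, in electronic energy at B3LYP-D3(BJ)/def2-SVP in the gas phase. Beside it stands a barrier that comes to 23.4 kcal/mol above the complex of the two partners, in electronic energy at ωB97M-V/def2-TZVP//B3LYP-D3(BJ)/def2-SVP in the gas phase.

Is this transition state early or late? Early or late is judged here by the bond orders: on average the two forming bonds have come 35% of their way at the transition state (early under 40%, late over 60%), which makes it early; the place on the way, in per cent of the stretch, is a second measure. The path has a single stage.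

A sceptic stays with the same atoms and does not take a ring on trust until the distances are there to see. What do N9-C7 and N2-C4 look like near the close of the stretch? The calculation finds that at 98% of the stretch of the path in which the bonds change, the electronic energy at B3LYP-D3(BJ)/def2-SVP in the gas phase is 12.8 kcal/mol below the complex of the two partners, with N9-C7 at 1.64 Å (bond order 0.86), N2-C4 at 1.51 Å (0.97). At 98% of that stretch the path is not yet at its end: the energy there lies 9.9 kcal/mol above the minimum at the product end of the path. Across the whole path comes a -22.7 kcal/mol reaction energy between the minima at the two ends of the path, in electronic energy at B3LYP-D3(BJ)/def2-SVP in the gas phase.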